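Student's question: how high is the barrier for this ring and this alkyne, and how much does the number depend on the level of theory?

Start with the groups on the atoms that react. In `COC(=O)[c:5]1[n:10][n:2][cH:11][n:7][n:1]1` a six-membered ring holds four nitrogens and two carbons: C5 bears the ester group and has N1 and N10 as neighbours, while C11 bears a hydrogen and has N2 and N7 as neighbours. In `CS[C:8]#[C:6]C` the triple bond C8-C6 carries a methylthio group on C8 and a methyl group on C6. The product as drawn is `COC(=O)[C@:5]12[N:10]=[N:2][C@H:11]([N:7]=[N:1]1)[C:6](C)=[C:8]2SC`. Two bonds form, C5-C8 and C11-C6, and C8-C6 ends as a double bond. N1-N7 and N10-N2 are drawn as double bonds in the product, and C5 and C11 are each joined to two nitrogens by single bonds. The step drawn here, read from left to right, is a Diels-Alder reaction of an azine with an alkyne.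

Now to your question. How high does the saddle point stand above the separated molecules, what is the reaction energy, and how far do these numbers differ from one level to the next? The saddle point and the minima on both sides were optimised at B3LYP-D3(BJ)/def2-SVP, and each other level below is a single point on those geometries. What follows is electronic energy at B3LYP-D3(BJ)/def2-SVP in the gas phase, with each barrier counted from the separated molecules, wherever nothing else is named. For this step, the calculation gives a barrier that comes to 6.4 kcal/mol above the separated molecules, in electronic energy at B3LYP-D3(BJ)/def2-SVP in the gas phase. Beside it stands a reaction energy of -43.2 kcal/mol between the separate, relaxed molecules of the two sides, in electronic energy at B3LYP-D3(BJ)/def2-SVP in the gas phase.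

Now change the basis set alone, to B3LYP-D3(BJ)/def2-TZVP. This single point brings a barrier that comes to 9.7 kcal/mol above the separated molecules, in electronic energy at B3LYP-D3(BJ)/def2-TZVP//B3LYP-D3(BJ)/def2-SVP in the gas phase. With it comes a reaction energy of -37.1 kcal/mol between the separate, relaxed molecules of the two sides, in electronic energy at B3LYP-D3(BJ)/def2-TZVP//B3LYP-D3(BJ)/def2-SVP in the gas phase. Going from B3LYP-D3(BJ)/def2-SVP to B3LYP-D3(BJ)/def2-TZVP//B3LYP-D3(BJ)/def2-SVP, in electronic energy in the gas phase, raises the barrier, counted from the separated molecules, by 3.3 kcal/mol.

Next take another functional on the original basis set, PBE0-D3(BJ)/def2-SVP. Here the step has a barrier that comes to 4.8 kcal/mol above the separated molecules, in electronic energy at PBE0-D3(BJ)/def2-SVP//B3LYP-D3(BJ)/def2-SVP in the gas phase. Alongside stands a reaction energy of -51.8 kcal/mol between the separate, relaxed molecules of the two sides, in electronic energy at PBE0-D3(BJ)/def2-SVP//B3LYP-D3(BJ)/def2-SVP in the gas phase. Going from B3LYP-D3(BJ)/def2-SVP to PBE0-D3(BJ)/def2-SVP//B3LYP-D3(BJ)/def2-SVP, in electronic energy in the gas phase, lowers the barrier, counted from the separated molecules, by 1.6 kcal/mol.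

Then come M06-2X/6-31G(d) and M06-2X/def2-TZVP, one functional with two basis sets. The first of this pair yields a barrier that comes to 10.9 kcal/mol above the separated molecules, in electronic energy at M06-2X/6-31G(d)//B3LYP-D3(BJ)/def2-SVP in the gas phase. Its counterpart for the two sides is a reaction energy of -45.0 kcal/mol between the separate, relaxed molecules of the two sides, in electronic energy at M06-2X/6-31G(d)//B3LYP-D3(BJ)/def2-SVP in the gas phase. Going from B3LYP-D3(BJ)/def2-SVP to M06-2X/6-31G(d)//B3LYP-D3(BJ)/def2-SVP, in electronic energy in the gas phase, raises the barrier, counted from the separated molecules, by 4.5 kcal/mol. The second of the pair yields a barrier that comes to 14.0 kcal/mol above the separated molecules, in electronic energy at M06-2X/def2-TZVP//B3LYP-D3(BJ)/def2-SVP in the gas phase. Its counterpart is a reaction energy of -38.2 kcal/mol between the separate, relaxed molecules of the two sides, in electronic energy at M06-2X/def2-TZVP//B3LYP-D3(BJ)/def2-SVP in the gas phase. Going from B3LYP-D3(BJ)/def2-SVP to M06-2X/def2-TZVP//B3LYP-D3(BJ)/def2-SVP, in electronic energy in the gas phase, raises the barrier, counted from the separated molecules, by 7.6 kcal/mol.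

That leaves ωB97X-D/6-311+G(d,p). This single point brings a barrier that comes to 13.1 kcal/mol above the separated molecules, in electronic energy at ωB97X-D/6-311+G(d,p)//B3LYP-D3(BJ)/def2-SVP in the gas phase. With it comes a reaction energy of -42.5 kcal/mol between the separate, relaxed molecules of the two sides, in electronic energy at ωB97X-D/6-311+G(d,p)//B3LYP-D3(BJ)/def2-SVP in the gas phase. Going from B3LYP-D3(BJ)/def2-SVP to ωB97X-D/6-311+G(d,p)//B3LYP-D3(BJ)/def2-SVP, in electronic energy in the gas phase, raises the barrier, counted from the separated molecules, by 6.7 kcal/mol.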